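Which bonds have to be made and broken in `C[C:8]#[N+:4][S-:1].C1C[C:7](=[O:9])C1>>C[C:8]1=[N:4][S:1][C:7]2(CCC2)[O:9]1`?

As drawn, from left to right, this step is a 1,3-dipolar cycloaddition of a nitrile sulfide to a carbonyl group.

Two bonds form: C8-O9 and S1-C7. No bond breaks as drawn; C8-N4 drops from a triple to a double bond, and O9-C7 drops to a single bond. On the left stand two molecules. The nitrile sulfide is a chain of C8, N4 and S1, with a methyl group on C8, a formal positive charge on N4 and a formal negative charge on S1. Its partner is cyclobutanone, whose carbonyl carbon C7 stands between two methylene groups of the ring and carries O9. On the right stands one molecule with no formal charges. It has a five-membered ring and a four-membered ring that share one carbon. The new ring runs C8, N4, S1, C7, O9, and C7 is the shared carbon.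

Each reaction energy is taken between the separate, relaxed molecules of the two sides; the two levels differ in how the energy is computed, not in the structures: the geometries are those of B3LYP-D3(BJ)/def2-SVP; electronic energies in the gas phase are used throughout. This step's reaction energy is -30.8 kcal/mol at B3LYP-D3(BJ)/def2-SVP and -27.8 kcal/mol at B3LYP-D3(BJ)/def2-TZVP: the reaction energy shifts by +3.0 kcal/mol. In this class, with 63 steps counted, shifts run from +2.2 kcal/mol to +3.5 kcal/mol in eight cases of ten, with a median of +2.9 kcal/mol; this step, one of those counted, lies inside that span. As to a further step of the class, the reaction energy at B3LYP-D3(BJ)/def2-TZVP is estimated as the one at B3LYP-D3(BJ)/def2-SVP plus 2.9 kcal/mol, give or take 0.7 kcal/mol, that span's farthest reach from its median; that margin is on the change of level alone. On this step: -30.8 kcal/mol plus 2.9 kcal/mol gives -27.9 kcal/mol; the calculation at B3LYP-D3(BJ)/def2-TZVP has -27.8 kcal/mol, a gap of 0.1 kcal/mol, inside the margin. B3LYP-D3(BJ)/def2-TZVP puts this step's reaction energy too high: on the same geometries ωB97M-V/def2-TZVP gives -37.8 kcal/mol.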